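On seeing the structures, the forecaster thought of a group transfer in which a saturated carbon is handed from one partner to the other. The two reactants are `N[C:9](=O)[CH3:5]` and `C=[C:4]=[NH+:2][O-:3]`, and the product is the single molecule `C=[C:4]([NH:2][O:3][C:9](N)=O)[CH3:5]`.

Which bonds must change? The methyl carbon C5 is bonded to the carbonyl carbon C9 in the amide. In the product it is bonded to C4. So C5-C9 breaks and C5-C4 forms. The oxygen O3 bears a formal negative charge in the reactant and is bonded to C9 in the product, so C9-O3 forms. The reacting atoms C5, C4, N2, O3 and C9 make up a ring of five atoms at the transition state.

What did the forecaster make of the two new contacts? The forecaster reasoned that O3 should be a strong nucleophile toward C9. It reasoned that C4 should be electrophilic, so that both new contacts would be favourable in themselves.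

Where, then, would the cost lie? The forecaster reasoned that the price would come from giving up the bond between methyl carbon and carbonyl carbon. It reasoned that a methyl group would have no lone pair and no pi system to help it leave. It thought that the amino group on C9 should feed into the carbonyl group, which would leave C9 a poor electrophile and the bond to C5 strong. The forecaster argued that C5 would have to be partly bonded to C9 and C4 at once, which should demand distortion of a saturated carbon. The barrier was therefore expected to be governed by this unassisted shift.

What look was expected for the transition state? The forecaster pictured the new contact to C4 as still long and the old bond to C9 as stretched. It expected the two partial bonds to be of like strength, so that the transition state would be neither reactant-like nor product-like.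

How do the changing bonds stand at the saddle point? The calculation gives lengths of 2.18 Å for C5-C4 and 1.77 Å for C9-O3 and 1.95 Å for C5-C9 at the transition state. On the meaning of what comes next: the bond orders are of Wiberg's kind, in the IAO basis and the charges are IAO charges, at B3LYP-D3(BJ)/def2-SVP on the data set's geometries. The calculation gives a bond order of 0.36 for C5-C4 at the transition state, a bond order of 0.48 for C9-O3 and a bond order of 0.53 for C5-C9. By these bond orders the two partial bonds to C5 are less alike than the forecaster expected, with the old bond to C9 the stronger. On how the three bonds stand as a group: on average the three forming and breaking bonds stand at 43% of their change in bond order.

How is the energy counted? Throughout, barriers are counted from the separate reactants, each as the data set optimised it on its own; unless something else is named they are given in electronic energy, in the gas phase, at B3LYP-D3/TZVP. The energies are the RGD1 data set's own, at B3LYP-D3/TZVP; the set assigned the saddle point to this reaction with a trained classifier and reports no path followed from it at a DFT level; bond orders and charges are ours, at B3LYP-D3(BJ)/def2-SVP on the data set's geometries.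

How high is the barrier? The calculation gives a 53.0 kcal/mol barrier in electronic energy at B3LYP-D3/TZVP in the gas phase (above the separate reactants, each as the data set optimised it on its own).

Where does the product lie? The calculation gives a reaction energy of -52.2 kcal/mol in electronic energy at B3LYP-D3/TZVP in the gas phase (between the molecules of the two sides, each as the data set optimised it on its own). For the way back it gives a reverse barrier of 105.2 kcal/mol in electronic energy at B3LYP-D3/TZVP in the gas phase (above the product as the data set optimised it on its own).

What became of the guesses? On the barrier: the blind forecast of 55.0 kcal/mol for the barrier in electronic energy at B3LYP-D3/TZVP in the gas phase (above the separate reactants, each as the data set optimised it on its own) came out 2.0 kcal/mol too high, which counts as a hit. On the contact from the methyl carbon to its new partner: the blind forecast of 2.20 Å for C5-C4 at the transition state came out 0.02 Å too long, which counts as a hit. On the bond that is given up: the forecast of 2.00 Å for C5-C9 came out 0.05 Å too long, which counts as a hit. On the look of the saddle point: the blind forecast that the transition state would be central holds: the saddle point is central.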